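`C/[CH:4]=[CH:2]\C.C[C:10](=[O:3])[O:1][OH:6]`

The bonds that have to be made and broken, C4-O6, C2-O6, H6-O3, O6-H6 and O6-O1, all stand in this scheme: `C/[CH:4]=[CH:2]\C.C[C:10](=[O:3])[O:1][OH:6]>>C[C@@H:4]1[C@H:2](C)[O:6]1.C[C:10]([OH:3])=[O:1]`. As drawn, from left to right, this step is an epoxidation of an alkene by a peracid (the Prilezhaev reaction).

Take the two reactants in turn. The alkene `C/[CH:4]=[CH:2]\C` is a carbon chain with the double bond C4-C2 in the middle. C4 and C2 each carry one hydrogen and one methyl group, and nothing else. The slashes in the drawing put the two methyl groups on the same side of the double bond, so this is the cis alkene. As drawn, the two ends of the double bond are identical.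

The oxidant `C[C:10](=[O:3])[O:1][OH:6]` is peracetic acid. Its C10 carries a methyl group, a double bond to O3 and a single bond to O1. O1 is joined to O6, and O6 holds H6. O6 bears nothing but O1 and H6. The working end of this molecule is therefore a short chain: O3 on C10, then O1, then O6, then H6.

On the product side stand two molecules. The epoxide `C[C@@H]1O[C@@H]1C` has a three-membered ring of two carbons and one oxygen, and each ring carbon keeps its methyl group and its hydrogen. The other product, `CC(=O)O`, is acetic acid.

Now the bookkeeping, atom by atom. O6 leaves O1 and ends up on both alkene carbons: O6-O1 breaks, C4-O6 forms and C2-O6 forms. H6 leaves O6 and ends up on O3: O6-H6 breaks and H6-O3 forms. That makes three bonds formed and two broken, all in the same step. Three further bonds stay in place and change their order. C4-C2 drops to a single bond. O1-C10 rises to a double bond. C10-O3 drops to a single bond. The two oxygens on C10 thus swap roles: O3 starts as the carbonyl oxygen and ends as the hydroxyl oxygen of the acid, and O1 starts as the link to the peroxide oxygen and ends as the carbonyl oxygen. The methyl groups on the alkene and the methyl group on C10 come through with their bonds unchanged in the scheme.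

How far a bond has come means the share that it has made of its change in Wiberg bond order between the path's two ends; energies are electronic, at B3LYP-D3(BJ)/def2-SVP, in the gas phase, counted from the complex of the two partners. 17.4 kcal/mol is the barrier, -56.9 kcal/mol the reaction energy. The saddle point has C4-O6 at 2.11 Å (bond order 0.29), C2-O6 at 2.08 Å (bond order 0.29), H6-O3 at 1.61 Å (bond order 0.16), O6-H6 at 1.01 Å (bond order 0.71) and O6-O1 at 1.84 Å (bond order 0.52). 27%: so far, on the mean, the several forming and breaking bonds have come at the saddle point; over 120 steps of the class, computed alike, the median is 28%, and the middle eight tenths run from 23% to 32%: this step lies inside that span. Of these steps the half with a reaction energy of -52.6 kcal/mol or under has its saddle points at a median of 27%, the other half at 29%: in this class the bonds have come less far at the saddle points of the more downhill steps; this step is of the more downhill half. Over 87 classes computed alike the classes' saddle points lie at a median of 27% in the most downhill third of the classes, by their median reaction energies (-107.9 kcal/mol to -31.5 kcal/mol), of 39% in the middle third and of 51% in the third at the uphill end (-9.5 kcal/mol to +39.7 kcal/mol); this step's class, at -52.6 kcal/mol, stands in the first third; for related steps textbooks know this direction, the more downhill the earlier the saddle point, as the Hammond postulate.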